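Question: in the step `C=CC[N+:6](=[CH2:1])[O-:9].FC(F)(F)C(F)(F)[CH:5]=[CH2:8]>>C=CC[N:6]1[CH2:1][C@H:5](C(F)(F)C(F)(F)F)[CH2:8][O:9]1`, which groups sit at the reacting atoms, which bonds change, and how high is the barrier?

The nitrone `C=CC[N+:6](=[CH2:1])[O-:9]` brings three reacting atoms: the methylene end C1, the nitrogen N6 with a formal positive charge, and the oxygen O9 with a formal negative charge. An allyl group sits on N6, and its own carbon-carbon double bond is drawn unchanged in the product. The alkene `[CH2:8]=[CH:5]C(F)(F)C(F)(F)F` brings two reacting atoms, the carbons of its double bond. C5 carries one hydrogen and the pentafluoroethyl group, while C8 is a methylene end with hydrogens alone. The carbon bonded directly to C5 bears two fluorines and a trifluoromethyl group, and no fluorine stands on C5 or C8 itself.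

The drawn product says how the two ends meet. C1 is bonded to C5 and O9 to C8, so the carbon bearing the pentafluoroethyl group lands on the nitrone's carbon and the methylene end lands on oxygen. C1-C5 forms, O9-C8 forms, C1-N6 drops to a single bond and C5-C8 drops to a single bond. The formal charges on N6 and O9 are gone in the product. Its ring has five members, an isoxazolidine running N6, C1, C5, C8, O9 and back to N6. C5 is bonded to neither ring heteroatom and is drawn as a stereocentre, with the pentafluoroethyl group on it; the allyl group stays on N6. At the transition state the reacting atoms form a ring of five atoms, and the calculation has this saddle point exo.

What remains is the height of that saddle point. Energies are electronic, at B3LYP-D3(BJ)/def2-SVP; the barrier is counted from the complex of the two partners; each number in a solvent rests on single points at the gas-phase geometries and is set against the gas phase; 0.5 kcal/mol or less counts as about the same. The calculation gives this step a barrier of 10.2 kcal/mol in the gas phase. Acetonitrile raises the barrier by 0.4 kcal/mol in the conductor-like model and lowers it by 0.2 kcal/mol in SMD: both count as about the same as in the gas phase. Toluene raises the barrier by 0.2 kcal/mol in the conductor-like model and lowers it by 0.1 kcal/mol in SMD: both count as about the same as in the gas phase. In the conductor-like model the barrier comes out about the same in acetonitrile and in toluene: 0.2 kcal/mol apart. By charge is meant the IAO charge. The labelled atoms are C1, N6 and O9 of the nitrone and C5 and C8 of the alkene as drawn: at them C1-C5 and O9-C8 form, C1-N6 and C5-C8 drop to single bonds, and N6-O9 is drawn single on both sides. Signs aside, the labelled atoms bear 0.26 e less charge at the transition state than at the reactant end of the path. In every 100 steps computed alike whose labelled atoms bear over 0.10 e less charge, signs aside, at the transition state, acetonitrile in the conductor-like model lowers the barrier in 31, raises it in 33 and leaves it about the same in 36: this step belongs to the 36 with about the same barrier; in SMD acetonitrile leaves this step's barrier about the same.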